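Look at the reaction on the board: `C[O:2][CH2:4][C:8](C)(N)[CH3:1]>>C[O:2][C:8](C)(N)[CH2:4][CH3:1]`. What would strike you first? The forecaster thought of a double shift across the central carbon-carbon bond. The methyl carbon C1 would move from C8 to C4, and the methoxy oxygen O2 would move the opposite way, from C4 to C8.

Check that against the drawing. C4-C1 and C8-O2 form, while C8-C1 and C4-O2 break. C8 keeps its amino group and its second methyl group throughout, and in the product C8 also bears the methoxy group and an ethyl group made of C4 and C1.

How costly should such a swap be? The forecaster pictured C1 and O2 both bridging the two carbons in a four-center transition state. It reasoned that this exchange would be forbidden in the simplest orbital picture. The barrier should stand above those of ordinary pericyclic steps. Could the substituents help? The amino nitrogen should support C8 as it takes on cationic character, and the departing oxygen should carry negative character. The forecaster expected this polarization to ease the barrier somewhat, but it judged the four-center geometry to weigh more.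

And where should the saddle point lie? The forecaster thought amino and methoxy on one carbon would bring some stabilization, and it concluded that the reaction would be close to thermoneutral. Such a reaction should have a central transition state. The breaking C8-C1 bond should be stretched there, and the forming C8-O2 bond should sit at a shorter distance.

Now to the calculation. Start with the bond that breaks at C8. The optimised structures have a C8-C1 distance of 1.54 Å at the reactant end of the path and then a C8-C1 distance of 2.24 Å at the transition state. The forecast of 2.05 Å for C8-C1 came out 0.19 Å too short.

What about the oxygen arriving at C8? The product end of the path offers a C8-O2 distance of 1.45 Å at the product end of the path, and the saddle point comes with a C8-O2 distance of 2.42 Å at the transition state. On this distance, the forecast of 1.90 Å for C8-O2 came out 0.52 Å too short.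

Turn to the carbon that gives up the oxygen. The reactant end has a C4-O2 distance of 1.40 Å at the reactant end of the path, and the saddle point has a C4-O2 distance of 1.96 Å at the transition state. The methyl carbon meets C4 there with a C4-C1 distance of 2.04 Å, and the product end has a C4-C1 distance of 1.53 Å at the product end of the path.

How far has each bond come? For that you need bond orders, and the bond orders are of Wiberg's kind, in the IAO basis and the charges are IAO charges, at B3LYP-D3(BJ)/def2-SVP. Among the pair that break, the bond order of C4-O2 at the transition state, 0.33, is larger than that of C8-C1, 0.26. Among the pair that form, the bond order of C8-O2 at the transition state, 0.08, is smaller than that of C4-C1, 0.45. Put as progress, C8-C1 stands at 74% of its change in bond order at the transition state, and C4-O2 stands at 68% of its change in bond order. For the forming pair, C4-C1 stands at 43% of its change in bond order, and C8-O2 stands at 5% of its change in bond order. Across the set, the four forming and breaking bonds have made 48% of their change in bond order on average. Where does that put the transition state? The blind forecast that the transition state would be central holds: the saddle point is central. As for the sequence, along the path C8-C1 changes before C8-O2, and along the path C4-C1 changes before C8-O2.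

That leaves the energy. Here energies are given in electronic energy at ωB97M-V/def2-TZVP//B3LYP-D3(BJ)/def2-SVP in the gas phase, unless something else is named, and a barrier is counted from the minimum at the reactant end of the path. Across the whole step, the calculation gives a reaction energy in electronic energy between the minima at the two ends of the path at ωB97M-V/def2-TZVP//B3LYP-D3(BJ)/def2-SVP in the gas phase that comes to -7.0 kcal/mol. At this level, the reaction runs further downhill than the nearly thermoneutral step that the forecaster expected. And how high is the pass on the way? The climb is a barrier in electronic energy above the minimum at the reactant end of the path at ωB97M-V/def2-TZVP//B3LYP-D3(BJ)/def2-SVP in the gas phase that comes to 88.6 kcal/mol. The blind forecast of 65.0 kcal/mol for the barrier in electronic energy above the minimum at the reactant end of the path at ωB97M-V/def2-TZVP//B3LYP-D3(BJ)/def2-SVP in the gas phase came out 23.6 kcal/mol too low.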